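Notes to self on one step: `CCC[NH+:1](CCC)[BH3-:5].[CH2:3]=[O:8]>>CCC[N:1](CCC)[BH2:5].[CH3:3][OH:8]`.

On seeing these structures the forecaster pictured H5 going over to C3 as a hydride and H1 going over to O8 as a proton. The step drawn here, read from left to right, is a transfer of two hydrogens from an amine borane to a carbonyl group. Partner A is `[BH3-:5][NH+:1](CCC)CCC`, which bears N1, H1, B5 and H5, and partner B is `[CH2:3]=[O:8]`, which bears C3 and O8.

First what the drawing itself says. N1 carries two propyl groups, H1 and B5, and B5 carries three hydrogens, one of them H5. On the left of the arrow N1 has a formal plus charge and B5 a formal minus charge; on the right neither has one. C3 is a methylene end, double bonded to O8. Two bonds form, H1-O8 and H5-C3. Two break, H1-N1 and B5-H5. C3-O8 drops to a single bond.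

Back to the forecaster's reasoning. It reasoned that the two propyl groups on N1 would push electron density onto nitrogen. The forecaster thought that this would make the boron-hydrogen bonds more hydridic and ease the hydride transfer. It argued that the same groups would make H1-N1 less acidic. The forecaster pictured an electron-rich hydride attacking C3. It judged that C3 would be easy to reach with no substituents in the approach. It expected B5-H5 to be stretched well beyond its normal length at the transition state. It expected that H1-O8 would still be fairly long there. The forecaster argued that the nitrogen lone pair would donate into the empty orbital on boron in the product. It concluded that the step should be strongly downhill. From that and the highly reactive carbonyl the forecaster inferred what the barrier above the separated molecules should be. It expected the transition state to sit roughly midway along the coordinate, neither clearly early nor late.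

Now the calculation. The level is ωB97M-V/def2-TZVP//B3LYP-D3(BJ)/def2-SVP in the gas phase and the energies are given in electronic energy, unless something else is named; a barrier is counted from the separated molecules. Over the whole step, the calculation gives a reaction energy in electronic energy between the separate, relaxed molecules of the two sides at ωB97M-V/def2-TZVP//B3LYP-D3(BJ)/def2-SVP in the gas phase that comes to -24.8 kcal/mol. The climb to the saddle point comes out as a 4.4 kcal/mol barrier in electronic energy above the separated molecules at ωB97M-V/def2-TZVP//B3LYP-D3(BJ)/def2-SVP in the gas phase. The blind forecast of 20.0 kcal/mol for the barrier in electronic energy above the separated molecules at ωB97M-V/def2-TZVP//B3LYP-D3(BJ)/def2-SVP in the gas phase was 15.6 kcal/mol too high. The path runs in one stage.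

What does it take to get the two molecules into place? Which partner pays more for reaching its shape at the saddle point? The electronic distortion energy of partner B at B3LYP-D3(BJ)/def2-SVP in the gas phase, 15.3 kcal/mol, is smaller than that of partner A, 21.8 kcal/mol. Next comes an electronic interaction energy of -40.8 kcal/mol between the two distorted partners at the transition state at B3LYP-D3(BJ)/def2-SVP in the gas phase.

Which way does charge move between the partners? The bond orders are of Wiberg's kind, in the IAO basis and the charges are IAO charges, at B3LYP-D3(BJ)/def2-SVP. The frontier orbitals are the place to start: the gap from the HOMO of partner A to the LUMO of partner B at B3LYP-D3(BJ)/def2-SVP, 5.9 eV, is smaller than the gap from the HOMO of partner B to the LUMO of partner A at B3LYP-D3(BJ)/def2-SVP, 8.2 eV. Partner A has given up 0.33 e of charge at the transition state, and partner B has taken up 0.33 e of charge at the transition state. On single atoms, B5 carries B5 with a charge of -0.35 e at the reactant end of the path and B5 with a charge of -0.14 e at the transition state. The oxygen end, O8, carries O8 with a charge of -0.39 e at the reactant end of the path and O8 with a charge of -0.56 e at the transition state.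

Now the four bonds in the drawn list, one at a time. For the bond that boron gives up, the optimised structures have B5-H5 measuring 1.23 Å at the reactant end of the path and B5-H5 measuring 1.41 Å at the transition state. The forecast of 1.40 Å for B5-H5 was 0.01 Å too short, which counts as a hit. At the oxygen end the optimised structures have H1-O8 measuring 0.97 Å at the product end of the path and H1-O8 measuring 1.39 Å at the transition state. The forecast of 1.45 Å for H1-O8 was 0.06 Å too long, which counts as a hit. The remaining pair shows H5-C3 measuring 1.32 Å and H1-N1 measuring 1.14 Å.

How far has each bond come in bond order? B5-H5 stands at 52% of its change in bond order, and H5-C3 stands at 51% of its change in bond order. On the other hydrogen, H1-O8 stands at 29% of its change in bond order, and H1-N1 stands at 28% of its change in bond order. B5-H5 is further along than H1-O8 at the transition state. The two bonds between heavy atoms stand as C3-O8 with a bond order of 1.34 at the transition state and B5-N1 with a bond order of 0.91. The four forming and breaking bonds have made 40% of their change in bond order on average. The blind forecast that the transition state would be central holds: the saddle point is central.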